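When this ring meets the alkyne, which new carbon-carbon bond comes first?

The step as drawn: `COC(=O)N[c:2]1nc[cH:5][n:4][n:7]1.c1cncc([C:3]#[CH:6])c1>>COC(=O)N[c:2]1nc[cH:5][cH:6][c:3]1-c1cccnc1.[N:4]#[N:7]`. As drawn, from left to right, this step is a Diels-Alder reaction of a triazine or pyridazine with an alkyne in which dinitrogen leaves in the same kinetic step. From the saddle point the path followed at this level leads down to the aromatic ring and dinitrogen and passes the bicyclic adduct's geometry without stopping at a minimum. Of the two molecules, partner A is `COC(=O)N[c:2]1nc[cH:5][n:4][n:7]1`, which bears C2, N4, C5 and N7, and partner B is `[CH:6]#[C:3]c1cccnc1`, which bears C3 and C6.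

Read the structures. Partner A is a six-membered ring with three nitrogens. C2 carries a methyl carbamate group through its nitrogen, C5 carries a hydrogen, and N4 and N7 stand next to each other between them. Partner B is a terminal alkyne: C3 carries a pyridine ring, C6 a hydrogen. Two bonds form, C2-C3 and C5-C6, and two break, C2-N7 and N4-C5, and N4 and N7 leave as dinitrogen. C2-C3 joins the two carbons with substituents, C5-C6 the two with hydrogens.

The bond orders are of Wiberg's kind, in the IAO basis and the charges are IAO charges, at B3LYP-D3(BJ)/def2-SVP.

Do the two new bonds grow evenly, or does one run ahead? And how much have the ring bonds that must go moved by then? Starting point: partner A holds a C2-N7 distance of 1.35 Å at the reactant end of the path and an N4-C5 distance of 1.33 Å. The optimised saddle point has lengths of 2.60 Å for C2-C3 and 1.87 Å for C5-C6 and 1.38 Å for C2-N7 and 1.40 Å for N4-C5 at the transition state.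

How do the new bonds compare in order? The bond order of C5-C6 at the transition state, 0.53, is larger than that of C2-C3, 0.16. C5-C6 has covered 37% of the way to its product bond order at the transition state, and C2-C3 has covered 12% of the way to its product bond order. Along the path C2-C3 lags behind C5-C6. The path runs in two stages through a single transition state, with no minimum between them.

What moves in the crossing itself? The saddle point comes with a single imaginary frequency of 440i cm-1. Of the stretching of the four forming and breaking bonds in the imaginary mode, C5-C6 makes up 79%, and of the stretching of the four forming and breaking bonds in the imaginary mode, C2-C3 makes up 17%.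

What of the ring bonds? The bond order of C2-N7 at the transition state, 1.22, and that of N4-C5, 1.17, are about the same. Along the path N4-C5 and C2-N7 change together, and along the path C2-N7 lags behind C5-C6.

Where does the whole structure stand between the two ends? The saddle point is early, and on average the four forming and breaking bonds stand at 20% of their change in bond order at the transition state.

Which partner gives electrons? Partner B has given up 0.03 e of charge at the transition state, and partner A has taken up 0.03 e of charge at the transition state. On the orbital side, the gap from the HOMO of partner A to the LUMO of partner B at B3LYP-D3(BJ)/def2-SVP, 5.1 eV, is larger than the gap from the HOMO of partner B to the LUMO of partner A at B3LYP-D3(BJ)/def2-SVP, 4.7 eV.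

How high is the climb? Energies are given in electronic energy at ωB97M-V/def2-TZVP//B3LYP-D3(BJ)/def2-SVP in the gas phase, unless something else is named, and a barrier is counted from the separated molecules. The calculation arrives at a 23.0 kcal/mol barrier above the separated molecules, in electronic energy at ωB97M-V/def2-TZVP//B3LYP-D3(BJ)/def2-SVP in the gas phase.

Where does the step end? It closes with a reaction energy of -99.2 kcal/mol between the separate, relaxed molecules of the two sides, in electronic energy at ωB97M-V/def2-TZVP//B3LYP-D3(BJ)/def2-SVP in the gas phase.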